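`CO[C:9]1=[CH:3][CH:8]=[CH:4][C@@H:1]1[SiH3:7]>>CO[C@@:9]1([SiH3:7])[CH:3]=[CH:8][CH:4]=[CH:1]1`

`COc1ccc([C:9]2=[CH:3][CH:8]=[CH:4][C@@H:1]2[SiH3:7])cc1>>COc1ccc([C@@:9]2([SiH3:7])[CH:3]=[CH:8][CH:4]=[CH:1]2)cc1`

As drawn, from left to right, either reaction is a [1,5]-sigmatropic shift of a silyl group around a cyclopentadiene ring.

The methoxy member and the 4-methoxyphenyl member share one core: a five-membered carbon ring with two double bonds and one saturated ring carbon, which carries a silyl group and a hydrogen. In the labelled drawings this saturated carbon is C1, and the ring runs from it through C4, C8 and C3 to C9, which is bonded to C1. The ring double bonds of each reactant are C9-C3 and C8-C4. In both reactions Si7-C1 breaks and Si7-C9 forms, in the same step. Around the ring, C9-C3 drops to a single bond, C3-C8 rises to a double bond, C8-C4 drops to a single bond and C1-C4 rises to a double bond. The one group that is changed stands on C9, an atom that gains a bond to silicon: the methoxy member has a methoxy group there, attached through its oxygen, and the 4-methoxyphenyl member has a benzene ring, attached through a ring carbon and carrying a methoxy group at its para position. Each product is a cyclopentadiene in which C9 is the saturated ring carbon, bearing both the silyl group and the changed group.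

One set of geometries, from B3LYP-D3(BJ)/def2-SVP, serves both levels; for either member a barrier is the height above the reactant at its lowest located minimum; gaps of 1.0 kcal/mol or less are left uncalled; the barriers are told in electronic energy, in the gas phase. At B3LYP/def2-SVP, the methoxy member has a barrier of 21.9 kcal/mol and the 4-methoxyphenyl member one of 17.7 kcal/mol; the gap is 4.2 kcal/mol, and the lower barrier is the 4-methoxyphenyl member's. At B3LYP-D3(BJ)/def2-SVP one finds a barrier of 20.9 kcal/mol for the methoxy member and of 17.1 kcal/mol for the 4-methoxyphenyl member, a gap of 3.8 kcal/mol with the 4-methoxyphenyl member as the lower. Between B3LYP/def2-SVP and B3LYP-D3(BJ)/def2-SVP the two barriers move by -1.0 kcal/mol (the methoxy member) and -0.6 kcal/mol (the 4-methoxyphenyl member); the 4-methoxyphenyl member's barrier less the methoxy member's makes a gap of -4.2 kcal/mol before the change and of -3.8 kcal/mol after, a move of 0.4 kcal/mol. Among 132 counted pairs that 107 reactions of the class form, a gap moves by 0.4 kcal/mol in the median where a barrier moves by 0.8 kcal/mol (sizes alone), and by 0.6 kcal/mol or less in eight pairs of ten; of the 102 pairs whose gap is called at B3LYP/def2-SVP, the order is kept at B3LYP-D3(BJ)/def2-SVP by 94, turned round by none and too close to call for 8; this pair is one of those counted. Turning to a further pair of the class, carry the gap over from B3LYP/def2-SVP to B3LYP-D3(BJ)/def2-SVP unchanged and allow 0.6 kcal/mol, which covers eight cases of ten; against a gap's 0.4 kcal/mol, a barrier's own median move is 0.8 kcal/mol: twice as much or more; these numbers leave aside how near either level comes to the truth. This pair's own move of the gap, 0.4 kcal/mol, lies within the 0.6 kcal/mol of eight in ten; the 4-methoxyphenyl member has the lower barrier at B3LYP/def2-SVP and at B3LYP-D3(BJ)/def2-SVP alike: the order holds.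

How often such an estimate holds was counted on some computed cases of the class; for further cases it may hold less often.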